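Look at what sits on each reacting atom. In diazomethane, `[CH2:5]=[N+:1]=[N-:2]`, the methylene end C5 carries two hydrogens. N1 in the middle bears no group and a formal positive charge, and the terminal nitrogen N2 bears no group and a formal negative charge. The partner is `C[C:7]#[C:6]c1ccco1`, an internal alkyne: C7 bears a methyl group, and C6 bears a furan ring, attached through the ring carbon next to the oxygen. Neither alkyne carbon has a hydrogen.

Nothing in the drawing fixes which end of the dipole goes to which alkyne carbon, and that gives a fork. Either way two new bonds form and a five-membered ring closes, holding C5, N1, N2, C6 and C7. Path 2 joins C5 to C6 and N2 to C7: `[CH2:5]=[N+:1]=[N-:2].C[C:7]#[C:6]c1ccco1>>C[C:7]1=[C:6](c2ccco2)[CH2:5][N:1]=[N:2]1`. That places the methylene carbon next to the furan-bearing carbon in `C[C:7]1=[C:6](c2ccco2)[CH2:5][N:1]=[N:2]1`, with the methyl-bearing carbon on nitrogen. Path 1 swaps the pairing, joining C5 to C7 and N2 to C6: `[CH2:5]=[N+:1]=[N-:2].C[C:7]#[C:6]c1ccco1>>C[C:7]1=[C:6](c2ccco2)[N:2]=[N:1][CH2:5]1`. There the furan-bearing carbon ends up on nitrogen and the methyl-bearing carbon on the methylene, in `C[C:7]1=[C:6](c2ccco2)[N:2]=[N:1][CH2:5]1`. On both paths C5-N1 drops to a single bond, and the triple bond ends as the double bond of the ring.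

The forecaster reasoned that C5 would be the nucleophilic end of the dipole, and that the choice would rest mainly on which alkyne carbon accepted it best. The forecaster argued that conjugation with the furan ring would put the larger lobe of the empty orbital on the carbon remote from the ring, and that this carbon would be C7. The methyl group was thought to be too weak a donor to change that pattern. It reasoned that C5 should bond to C7, and that N2 should close onto C6, where the ring could spread out negative charge. The forecaster also thought that the small methyl-bearing carbon would make room for the carbon end of the dipole, while the slim nitrogen end would tolerate the ring. The forecaster expected that path 1 would have the lower barrier, and that the gap between the paths would be moderate.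

The setting, unless another is named: electronic energy, ωB97M-V/def2-TZVP//B3LYP-D3(BJ)/def2-SVP, the gas phase, with a barrier measured from the separated molecules. The blind forecast that path 1 would have the lower barrier does not hold: the barrier in electronic energy above the separated molecules at ωB97M-V/def2-TZVP//B3LYP-D3(BJ)/def2-SVP in the gas phase on path 1, 18.5 kcal/mol, is higher than that on path 2, 16.0 kcal/mol. On the size of the gap, the blind forecast of 2.5 kcal/mol for the gap by which path 1 would lie below the other, both barriers taken in electronic energy above the separated molecules at ωB97M-V/def2-TZVP//B3LYP-D3(BJ)/def2-SVP in the gas phase, came out 5.0 kcal/mol too large.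

Now follow each path to its saddle point. By bond order is meant the Wiberg bond order in the IAO basis, at B3LYP-D3(BJ)/def2-SVP. Both transition states hold the reacting atoms in a ring of five atoms. On path 2 the pairs are C5 with C6 and N2 with C7. C5-C6 stands at 29% of its change in bond order at the transition state of path 2, and N2-C7 stands at 21% of its change in bond order. On average the two forming bonds stand at 25% of their change in bond order. Path 1 has the other pairs, C5 with C7 and N2 with C6. C5-C7 stands at 31% of its change in bond order at the transition state of path 1, and N2-C6 stands at 20% of its change in bond order. On average the two forming bonds stand at 25% of their change in bond order.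

Set the two side by side and ask how far the bonds have got overall. The mean share of their change in bond order that the two forming bonds have made at the transition state of path 1, 25%, and that at the transition state of path 2, 25%, are about the same. The transition state is early in both paths. And how evenly do the two new bonds move within each saddle point? The synchronicity at the transition state of path 1, 0.78, is smaller than that at the transition state of path 2, 0.86.

With both saddle points described, the fork can be settled on the barriers. Path 2 is favoured over path 1, of the paths computed, and the barrier in electronic energy above the separated molecules at ωB97M-V/def2-TZVP//B3LYP-D3(BJ)/def2-SVP in the gas phase of path 2 lies 2.5 kcal/mol below that of path 1. The products come next: both rings hold the same atoms, with the two groups swapped. The reaction energy in electronic energy between the separate, relaxed molecules of the two sides at ωB97M-V/def2-TZVP//B3LYP-D3(BJ)/def2-SVP in the gas phase on path 2, -58.6 kcal/mol, is lower than that on path 1, -57.4 kcal/mol. One more look at the barriers, taken at the level used for the geometries. The barrier in electronic energy above the separated molecules at B3LYP-D3(BJ)/def2-SVP in the gas phase on path 1, 15.3 kcal/mol, is higher than that on path 2, 12.6 kcal/mol.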